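Question: how high is the barrier of the step below at each level of theory used on its structures, and how far does each value lie from that of the level that supplied the geometries?

The structures as drawn are `C[N+:4](=[CH2:3])[N-:7]C(=O)C(F)(F)F.C/[CH:5]=[CH:1]\CC#N>>C[N:4]1[CH2:3][C@H:1](CC#N)[C@H:5](C)[N:7]1C(=O)C(F)(F)F`. In the left-hand molecule, N4 carries a methyl group and a formal positive charge, and it stands between the methylene end C3 and N7. N7 carries a formal negative charge and the trifluoroacetyl group. In the alkene, C5 bears a methyl group and C1 bears a cyanomethyl group. Both alkene carbons each hold one hydrogen.

As drawn, from left to right, this step is a 1,3-dipolar cycloaddition of an azomethine imine to an alkene. The new bonds are C3-C1 and N7-C5, while C3-N4 and C1-C5 each drop to a single bond. The product holds a five-membered ring of N4, C3, C1, C5 and N7.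

The saddle point has the exo shape, and it was optimised, like the minima on both sides, at B3LYP-D3(BJ)/def2-SVP. Every other level here is a single point on those structures. How high is the barrier at the level of the geometry, and what do the other levels give?

Here the level is B3LYP-D3(BJ)/def2-SVP in the gas phase, energies are told in electronic energy and a barrier is measured from the separated molecules, save where something else is named. On that footing the step has a 3.1 kcal/mol barrier above the separated molecules, in electronic energy at B3LYP-D3(BJ)/def2-SVP in the gas phase. The first single point yields a 2.6 kcal/mol barrier above the separated molecules, in electronic energy at PBE0-D3(BJ)/def2-SVP//B3LYP-D3(BJ)/def2-SVP in the gas phase. The next one yields a 10.2 kcal/mol barrier above the separated molecules, in electronic energy at M06-2X/def2-TZVP//B3LYP-D3(BJ)/def2-SVP in the gas phase. The remaining one yields an 8.5 kcal/mol barrier above the separated molecules, in electronic energy at ωB97X-D/6-311+G(d,p)//B3LYP-D3(BJ)/def2-SVP in the gas phase.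

What energy does the whole step carry at these levels? The level of the geometry assigns it a -44.8 kcal/mol reaction energy between the separate, relaxed molecules of the two sides, in electronic energy at B3LYP-D3(BJ)/def2-SVP in the gas phase. The single points assign it, in the same order, a -53.1 kcal/mol reaction energy between the separate, relaxed molecules of the two sides, in electronic energy at PBE0-D3(BJ)/def2-SVP//B3LYP-D3(BJ)/def2-SVP in the gas phase. The next entry is a -42.8 kcal/mol reaction energy between the separate, relaxed molecules of the two sides, in electronic energy at M06-2X/def2-TZVP//B3LYP-D3(BJ)/def2-SVP in the gas phase. The remaining entry is a -46.9 kcal/mol reaction energy between the separate, relaxed molecules of the two sides, in electronic energy at ωB97X-D/6-311+G(d,p)//B3LYP-D3(BJ)/def2-SVP in the gas phase.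

How far, then, does each single-point barrier lie from the first number? Taking the levels in the same order, with B3LYP-D3(BJ)/def2-SVP as the reference, PBE0-D3(BJ)/def2-SVP//B3LYP-D3(BJ)/def2-SVP moves the barrier, counted from the separated molecules, by no more than 0.5 kcal/mol, in electronic energy in the gas phase: the two values count as about the same. Next, with B3LYP-D3(BJ)/def2-SVP as the reference, M06-2X/def2-TZVP//B3LYP-D3(BJ)/def2-SVP gives a barrier, counted from the separated molecules, that is 7.1 kcal/mol higher, in electronic energy in the gas phase. Finally, with B3LYP-D3(BJ)/def2-SVP as the reference, ωB97X-D/6-311+G(d,p)//B3LYP-D3(BJ)/def2-SVP gives a barrier, counted from the separated molecules, that is 5.4 kcal/mol higher, in electronic energy in the gas phase.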